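`C[C@@:1](C(F)(F)C(F)(F)F)([CH2:4][CH:6]=[CH2:7])[CH:2]=[CH2:9]`

I start with the bonds. C7-C9 forms. C4-C1 breaks. That is the whole change in connectivity, one bond made and one bond lost.

I write the reactant with its labels: `C[C@@:1](C(F)(F)C(F)(F)F)([CH2:4][CH:6]=[CH2:7])[CH:2]=[CH2:9]`. C1 is the quaternary carbon. It carries a methyl group, the pentafluoroethyl group, the vinyl arm through C2 and the allyl arm through C4. C9 is the free end of the vinyl arm. C7 is the free end of the allyl arm. These two ends are the ones that join.

Now the double bonds. C6-C4 rises to a double bond. C1-C2 rises to a double bond. C7-C6 drops to a single bond. C2-C9 drops to a single bond. I check this against the product, `C/[C:1](C(F)(F)C(F)(F)F)=[CH:2]\[CH2:9][CH2:7][CH:6]=[CH2:4]`. C1 now sits in a double bond and is no longer a stereocentre. Good.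

I count the reacting atoms: C1, C2, C9, C7, C6, C4, and back to C1. In the calculation the reacting atoms form a ring of six atoms at the transition state, and its shape is a boat.

What is open? How high is the barrier? From which starting point is it counted? Does the number stay put when the level of theory changes on the same geometries?

Before any energy I fix the convention: unless something else is named, an energy here is an electronic energy at ωB97M-V/def2-TZVP on geometries from B3LYP-D3(BJ)/def2-SVP in the gas phase, and a barrier is counted from the reactant at its lowest located minimum.

On that footing the saddle point has a barrier in electronic energy above the reactant at its lowest located minimum at ωB97M-V/def2-TZVP//B3LYP-D3(BJ)/def2-SVP in the gas phase that comes to 44.0 kcal/mol.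

Next, the starting point. There is one molecule here, with no partner to separate from. The path itself ends in a minimum on the reactant side, and that is a starting point of its own. Counting from it, I get a barrier in electronic energy above the minimum at the reactant end of the path at ωB97M-V/def2-TZVP//B3LYP-D3(BJ)/def2-SVP in the gas phase that comes to 44.0 kcal/mol.

Now the level. I keep the geometries and change only the energy evaluation. Side by side, the barrier in electronic energy above the reactant at its lowest located minimum in the gas phase, always with the saddle point and the minima on both sides as optimised at B3LYP-D3(BJ)/def2-SVP, comes to 35.7 kcal/mol at B3LYP-D3(BJ)/def2-SVP, 35.5 kcal/mol at B3LYP-D3(BJ)/6-31G(d), 37.8 kcal/mol at PBE0-D3(BJ)/def2-TZVP, 43.5 kcal/mol at ωB97X-D/6-311+G(d,p) and 44.0 kcal/mol at ωB97M-V/def2-TZVP.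

I take the shifts one at a time, each against the level of the geometry. A change of basis set comes up front: in electronic energy in the gas phase, the change from B3LYP-D3(BJ)/def2-SVP to B3LYP-D3(BJ)/6-31G(d)//B3LYP-D3(BJ)/def2-SVP moves the barrier, counted from the reactant at its lowest located minimum, by 0.2 kcal/mol, which counts as about the same. Then another functional: in electronic energy in the gas phase, the change from B3LYP-D3(BJ)/def2-SVP to PBE0-D3(BJ)/def2-TZVP//B3LYP-D3(BJ)/def2-SVP raises the barrier, counted from the reactant at its lowest located minimum, by 2.1 kcal/mol. And one further: in electronic energy in the gas phase, the change from B3LYP-D3(BJ)/def2-SVP to ωB97X-D/6-311+G(d,p)//B3LYP-D3(BJ)/def2-SVP raises the barrier, counted from the reactant at its lowest located minimum, by 7.8 kcal/mol.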